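Which bonds change in `FC(F)(F)OC[C:6]#[CH:7].Cl[B:3](Cl)[Cl:4]>>FC(F)(F)OC/[C:6](=[CH:7]/[Cl:4])[B:3](Cl)Cl`, and how large is the barrier of this step in two kinds of calculation? The alkyne is a propargyl trifluoromethyl ether: its terminal carbon C7 bears one hydrogen, and its internal carbon C6 bears a methylene group, which is tied through oxygen to the trifluoromethyl group. The other molecule is boron trichloride, in which the three-coordinate boron B3 bears three chlorine atoms, Cl4 among them. The step drawn here, read from left to right, is a haloboration of an alkyne, boron and the halogen adding to one side over four centres. Two bonds form and one breaks. The new C6-B3 bond gives C6 a boron atom with two chlorine atoms on it, beside the methylene group. The new C7-Cl4 bond gives C7 a chlorine atom, beside its hydrogen. The B3-Cl4 bond breaks. C6-C7, a triple bond in the alkyne, is drawn as a double bond in the product, with B3 and Cl4 cis across it. Gas phase, electronic energies, barriers from the separated molecules; the geometries come from B3LYP-D3(BJ)/def2-SVP. 12.5 kcal/mol at B3LYP-D3(BJ)/def2-SVP, 17.0 kcal/mol at ωB97M-V/def2-TZVP: this step's barrier moves by +4.5 kcal/mol between the two. In its class, 53 steps computed alike, the same change comes to +4.2 kcal/mol in the median and to between +2.6 kcal/mol and +4.9 kcal/mol in eight of ten: this step lies inside that span. What carries over to a next step computed alike is the barrier at B3LYP-D3(BJ)/def2-SVP plus the class's median, with an allowance of 1.6 kcal/mol, as an estimate of the barrier at ωB97M-V/def2-TZVP: eight of ten or more of the counted steps lay inside. This step's own barriers, 12.5 kcal/mol at B3LYP-D3(BJ)/def2-SVP and 17.0 kcal/mol at ωB97M-V/def2-TZVP, differ by 4.5 kcal/mol; adding the median gives 16.7 kcal/mol and leaves 0.3 kcal/mol: within the allowance. This step is itself among the 53 steps counted.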